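`N#Cc1cccc([C:9]2=[CH:2][CH:5]=[CH:8]C[CH2:4]2)c1`

Question: for the shift of H4 from C4 to C8 in `N#Cc1cccc([C:9]2=[CH:2][CH:5]=[CH:8]C[CH2:4]2)c1`, how high is the barrier, how long are the two bonds to H4 at the transition state, and where on the path does the transition state lie?

The forecaster could see the drawn structures, the list of bonds that change, and the level and medium in which an answer was wanted. It could see no energy, no length and no bond order from the calculation. The labelled reaction is `N#Cc1cccc([C:9]2=[CH:2][CH:5]=[CH:8]C[CH2:4]2)c1>>N#Cc1cccc([C:9]2=[CH:4]C[CH2:8][CH:5]=[CH:2]2)c1`. As drawn, the reactant holds a six-membered ring with two double bonds, C9-C2 and C5-C8, joined through C2-C5. C9 carries the phenyl ring, which bears a cyano group in the meta position. C4 is a saturated carbon bonded to C9, and it carries H4. In the step H4-C4 breaks and H4-C8 forms. C4-C9 rises to a double bond, and C2-C5 rises to a double bond. C9-C2 drops to a single bond, and C5-C8 drops to a single bond. The product is `N#Cc1cccc(C2=CCCC=C2)c1`.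

From these structures the forecaster reasoned that the hydrogen would pass from one carbon to the other in a single event, bridging both carbons on the way. It reasoned that the ring should keep the two carbons apart, so that the framework would have to distort before one hydrogen could reach both. The forecaster thought that this should make the shift harder than in a five-membered ring. The aryl group was expected to stay conjugated throughout, so the forecaster assumed that it would change the barrier only marginally. The cyano group was thought to act only through the phenyl ring, and its influence was expected to be small. The forecaster argued that both sides are conjugated dienes with the aryl group on a diene carbon, so the reaction should be close to thermoneutral. It inferred that the transition state would then be central, with the hydrogen roughly midway and both of its bonds stretched by like amounts.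

Now the geometry of the optimised saddle point. The bond being made comes out as H4-C8 measuring 1.51 Å at the transition state, against H4-C8 measuring 1.11 Å at the product end of the path. The blind forecast of 1.43 Å for H4-C8 at the transition state was 0.08 Å too short, which counts as a hit. The bond being given up starts as H4-C4 measuring 1.11 Å at the reactant end of the path, and the saddle point has H4-C4 measuring 1.53 Å at the transition state. For this second distance, the forecast of 1.42 Å for H4-C4 was 0.11 Å too short, which counts as a hit.

The energy is the next question. As a convention, energies are given in electronic energy at ωB97M-V/def2-TZVP//B3LYP-D3(BJ)/def2-SVP in the gas phase, unless something else is named, and a barrier is counted from the reactant at its lowest located minimum. With other functionals on the same structures, the calculation yields a barrier in electronic energy above the reactant at its lowest located minimum at PBE0-D3(BJ)/def2-TZVP//B3LYP-D3(BJ)/def2-SVP in the gas phase that comes to 42.8 kcal/mol. A further one of them returns a barrier in electronic energy above the reactant at its lowest located minimum at ωB97X-D/def2-TZVP//B3LYP-D3(BJ)/def2-SVP in the gas phase that comes to 46.1 kcal/mol. The value to be judged is a barrier in electronic energy above the reactant at its lowest located minimum at ωB97M-V/def2-TZVP//B3LYP-D3(BJ)/def2-SVP in the gas phase that comes to 45.3 kcal/mol. The blind forecast of 36.0 kcal/mol for the barrier in electronic energy above the reactant at its lowest located minimum at ωB97M-V/def2-TZVP//B3LYP-D3(BJ)/def2-SVP in the gas phase was 9.3 kcal/mol too low. The two sides of the reaction are separated by a reaction energy of 0.7 kcal/mol in electronic energy between the separate, relaxed molecules of the two sides at ωB97M-V/def2-TZVP//B3LYP-D3(BJ)/def2-SVP in the gas phase.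

What remains is the place of the saddle point on the path. Here the bond orders are of Wiberg's kind, in the IAO basis and the charges are IAO charges, at B3LYP-D3(BJ)/def2-SVP. In these terms H4-C8 stands at 47% of its change in bond order at the transition state, and H4-C4 stands at 54% of its change in bond order. Over the pair, the two forming and breaking bonds have made 50% of their change in bond order on average. On the location of the transition state, the blind forecast that the transition state would be central holds: the saddle point is central.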